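What does propane do to this small unsaturated chain, and how high is the climb?

Start with the groups in the drawing: `C/[CH:3]=[CH:6]/[N:7]=[C:5]=N.C[CH2:4]C>>[H]/N=[CH:5]\[N:7]=[CH:6]/[CH:3](C)[CH:4](C)C`. On the left stands a short chain. C3 carries a methyl group and a hydrogen, and it is doubly bonded to C6. C6 carries one hydrogen and is joined to N7. N7 is doubly bonded to C5, and C5 is doubly bonded in turn to a terminal nitrogen that bears one hydrogen. So C5 sits between two nitrogens and has no hydrogen of its own, while C3 stands at the far end of the carbon-carbon double bond from N7. The partner is propane. Its central carbon C4 carries two methyl groups and two hydrogens, and one of those hydrogens is H4.

Now compare what is joined to what on the right. C3 carries C4 as well as its methyl group, and C5 carries the former H4. So the C3-C4 bond forms, the C5-H4 bond forms, and the C4-H4 bond breaks. Along the chain the double bonds shift: C3-C6 drops to a single bond, C6-N7 rises to a double bond, and C5-N7 drops to a single bond. The terminal nitrogen keeps its double bond to C5. The atoms C3, C6, N7, C5, H4 and C4 close a ring of six atoms at the transition state.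

From the structures alone, one would expect the groups to set the polarity. The forecaster reasoned that the carbon between the two nitrogens should accept H4 with hydride character. It argued that C3 should be nucleophilic, with N7 pushing density through C6 onto it. It judged that the central carbon of propane should be the best hydride donor the alkane offers. The forecaster concluded that the hydrogen motion should run ahead. It expected C4-H4 to be largely loosened before C3-C4 had closed much, and that the carbon-carbon bond would finish on the far side of the summit. The forecaster argued that the barrier would pay for breaking a saturated bond with no activation and for organising a cyclic transition state with a long, bent hydrogen transfer. The forecaster expected a central transition state, roughly midway and resembling neither end. It expected one continuous descent, with no pause at anything like an intermediate.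

Now we follow the path from the reactant end. The level is B3LYP-D3(BJ)/def2-SVP in the gas phase and the energies are given in electronic energy, unless something else is named; a barrier is counted from the complex of the two partners. Bond orders are Wiberg bond orders in the IAO basis. What to watch are the two bonds to H4 and the distance C3-C4. Partway up the climb, 26% into the stretch of the path in which the bonds change, the electronic energy at B3LYP-D3(BJ)/def2-SVP in the gas phase stands at 55.7 kcal/mol above the complex of the two partners; C3-C4 is 2.56 Å long (bond order 0.18), C5-H4 is 1.35 Å long (0.44), C4-H4 is 1.41 Å long (0.49).

Where does the transition state lie? The transition state lies at 36% of the stretch of the path in which the bonds change. The summit carries a 58.6 kcal/mol barrier in electronic energy above the complex of the two partners at B3LYP-D3(BJ)/def2-SVP in the gas phase. Beside it stands a 64.9 kcal/mol barrier in electronic energy above the complex of the two partners at ωB97M-V/def2-TZVP//B3LYP-D3(BJ)/def2-SVP in the gas phase. As for the height of the climb, the blind forecast of 52.0 kcal/mol for the barrier in electronic energy above the complex of the two partners at B3LYP-D3(BJ)/def2-SVP in the gas phase was 6.6 kcal/mol too low. The blind forecast that the transition state would be central does not hold: judged by how far the bond changes have come, the transition state is late.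

Do the bonds change together or one after the other? Along the path C3-C4 lags behind C5-H4. At the transition state, C3-C4 is less advanced than C4-H4. Turning to the sequence at C4, the blind forecast that C4-H4 would change before C3-C4 along the path has the numbers leaning in its favour: they put C4-H4 ahead, though not by enough on every measure for a firm call. On the form of the profile, the forecast that the path would run in one stage holds: the path has a single stage.

How far has the carbon-carbon contact come beyond the summit? 97% into the stretch of the path in which the bonds change, the electronic energy at B3LYP-D3(BJ)/def2-SVP in the gas phase stands at 32.7 kcal/mol above the complex of the two partners; C3-C4 is 1.98 Å long (bond order 0.83), C5-H4 is 1.08 Å long (0.89), C4-H4 is 2.04 Å long (0.01). The point at 97% of that stretch is not the path's end: its energy stands 41.5 kcal/mol above the minimum at the product end of the path. The step has a reaction energy in electronic energy between the minima at the two ends of the path at B3LYP-D3(BJ)/def2-SVP in the gas phase that comes to -8.8 kcal/mol.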